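`C[S@@:9]([CH2:6][CH3:5])=[N:7]C(=O)c1ccc(C(F)(F)F)cc1`

Question: which bonds change, and between which named atoms, when the sulfilimine below comes apart? S9 bears a methyl group, an ethyl group with C6 on sulfur and C5 at its outer end, and a double bond to N7, and N7 bears a benzoyl group with a trifluoromethyl group at the para position of its six-membered ring: `C[S@@:9]([CH2:6][CH3:5])=[N:7]C(=O)c1ccc(C(F)(F)F)cc1>>[CH2:5]=[CH2:6].C[S:9][NH:7]C(=O)c1ccc(C(F)(F)F)cc1`. As drawn, from left to right, this step is a syn elimination of a sulfilimine over five centres, the nitrogen taking the beta hydrogen, giving an alkene and a sulfenamide.

The reactant is one neutral molecule, and no formal charge is drawn on S9 or N7. S9 is drawn as a stereocentre. C5 is a methyl carbon with three hydrogens, one of them H5, and C6 is a methylene carbon between C5 and S9. N7 has no hydrogen in the reactant, and its other neighbour is the carbonyl carbon of the benzoyl group. H5 passes from C5 to N7: the H5-C5 bond breaks and the H5-N7 bond forms. The C6-S9 bond breaks as well, and the two-carbon unit leaves sulfur. C5-C6 rises to a double bond, which gives ethene, `[CH2:5]=[CH2:6]`, with C5 and C6 as its two methylene ends. The second product is the sulfenamide `C[S:9][NH:7]C(=O)c1ccc(C(F)(F)F)cc1`, in which S9 has two neighbours, the methyl carbon and N7. The sulfur-nitrogen bond, drawn double in the reactant, is drawn single there, and N7 now carries the former H5 beside the benzoyl group.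

Every barrier is taken from the reactant at its lowest located minimum; nothing was optimised in a solvent model: the gas-phase geometries are kept, and the energy in such a model is computed on them as they are; the barriers told here are electronic energies, all at B3LYP-D3(BJ)/def2-SVP. For this step a barrier of 27.5 kcal/mol in the gas phase stands beside one of 27.8 kcal/mol in a conductor-like polarizable continuum model of acetonitrile; the shift with the change of medium is +0.3 kcal/mol. Among the steps counted for the class, 75 in all, the barrier shifts by a median of +3.2 kcal/mol, in eight of ten steps by +1.2 kcal/mol to +4.6 kcal/mol; this step is one of the counted; it lies below that span. If a further step of this class is in question, its barrier in the gas phase plus 3.2 kcal/mol stands for the one in the conductor-like model of acetonitrile, in most cases within 2.0 kcal/mol, the span's greatest distance from the median; the margin is as wide as the shift scatters in the class and says nothing of a model's accuracy; more than half of the median shift is margin here (2.0 kcal/mol of 3.2 kcal/mol): the direction carries to a further step, the size much less so. With this step's own numbers the rule reads 27.5 kcal/mol plus 3.2 kcal/mol, or 30.7 kcal/mol; computed in the conductor-like model of acetonitrile, the barrier is 27.8 kcal/mol, and that leaves 2.9 kcal/mol, outside the margin; without the 3.2 kcal/mol of the rule the gap is 0.3 kcal/mol, the smaller of the two: here the 3.2 kcal/mol takes the estimate further off.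

How often such an estimate holds was counted on some computed cases of the class; for further cases it may hold less often.

On the same geometries the more reliable ωB97M-V/def2-TZVP gives this step a gas-phase barrier of 37.2 kcal/mol.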